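`C[O:9][C:6]Cc1ccc(Cl)cc1.C[SiH3:2]`

Read off the structures, C6 carries two groups: the methoxy oxygen O9 and a methylene that leads to a benzene ring with a chlorine para to it. Si2 carries a methyl group and three hydrogens, one of them named H2. The reaction as drawn is `C[O:9][C:6]Cc1ccc(Cl)cc1.C[SiH3:2]>>C[O:9][C@@H:6](Cc1ccc(Cl)cc1)[SiH2:2]C`. As drawn, from left to right, this step is an insertion of a singlet carbene into the Si-H bond of a hydrosilane. In the product, C6 has four neighbours: O9, the methylene, Si2 and the former H2. These four groups all differ, so C6 is a stereocentre as drawn, while Si2 keeps its methyl group and two hydrogens. Two bonds form, C6-Si2 and C6-H2, and one breaks, Si2-H2. The three bonds link just three atoms, C6, Si2 and H2, and each of these atoms stands in two of them.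

The saddle point and the minima on both sides were optimised at B3LYP-D3(BJ)/def2-SVP, and each further level is a single point on those geometries. How high is the barrier at each level? What reaction energy does each level give? And how far does each single-point barrier lie from the barrier at the geometry's own level? The level is B3LYP-D3(BJ)/def2-SVP in the gas phase and the energies are given in electronic energy, unless something else is named; a barrier is counted from the complex of the two partners. The step starts from a barrier of 3.7 kcal/mol in electronic energy above the complex of the two partners at B3LYP-D3(BJ)/def2-SVP in the gas phase. The first single point gives a barrier of 5.6 kcal/mol in electronic energy above the complex of the two partners at M06-2X/6-311+G(d,p)//B3LYP-D3(BJ)/def2-SVP in the gas phase. The second comes out with a barrier of 1.1 kcal/mol in electronic energy above the complex of the two partners at PBE0-D3(BJ)/def2-TZVP//B3LYP-D3(BJ)/def2-SVP in the gas phase. The third yields a barrier of 5.0 kcal/mol in electronic energy above the complex of the two partners at ωB97M-V/def2-TZVP//B3LYP-D3(BJ)/def2-SVP in the gas phase. The fourth closes the series with a barrier of 5.1 kcal/mol in electronic energy above the complex of the two partners at ωB97X-D/def2-TZVP//B3LYP-D3(BJ)/def2-SVP in the gas phase.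

Now the reaction energies, level by level in the same sequence, beginning with the geometry's own. The step has a -62.2 kcal/mol reaction energy in electronic energy between the minima at the two ends of the path at B3LYP-D3(BJ)/def2-SVP in the gas phase. The first single point gives a -62.6 kcal/mol reaction energy in electronic energy between the minima at the two ends of the path at M06-2X/6-311+G(d,p)//B3LYP-D3(BJ)/def2-SVP in the gas phase. The second yields a -64.6 kcal/mol reaction energy in electronic energy between the minima at the two ends of the path at PBE0-D3(BJ)/def2-TZVP//B3LYP-D3(BJ)/def2-SVP in the gas phase. The third comes out with a -60.3 kcal/mol reaction energy in electronic energy between the minima at the two ends of the path at ωB97M-V/def2-TZVP//B3LYP-D3(BJ)/def2-SVP in the gas phase. The fourth closes this series with a -61.5 kcal/mol reaction energy in electronic energy between the minima at the two ends of the path at ωB97X-D/def2-TZVP//B3LYP-D3(BJ)/def2-SVP in the gas phase.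

There remains the distance of each single-point barrier from the barrier at the geometry's own level, and the sequence of levels stays as before. For the first of them, going from B3LYP-D3(BJ)/def2-SVP to M06-2X/6-311+G(d,p)//B3LYP-D3(BJ)/def2-SVP, in electronic energy in the gas phase, raises the barrier, counted from the complex of the two partners, by 1.9 kcal/mol. For the second, going from B3LYP-D3(BJ)/def2-SVP to PBE0-D3(BJ)/def2-TZVP//B3LYP-D3(BJ)/def2-SVP, in electronic energy in the gas phase, lowers the barrier, counted from the complex of the two partners, by 2.6 kcal/mol. For the third, going from B3LYP-D3(BJ)/def2-SVP to ωB97M-V/def2-TZVP//B3LYP-D3(BJ)/def2-SVP, in electronic energy in the gas phase, raises the barrier, counted from the complex of the two partners, by 1.3 kcal/mol. For the fourth, going from B3LYP-D3(BJ)/def2-SVP to ωB97X-D/def2-TZVP//B3LYP-D3(BJ)/def2-SVP, in electronic energy in the gas phase, raises the barrier, counted from the complex of the two partners, by 1.4 kcal/mol.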